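The question is which bonds change in the step `N#Cc1ccc(/[CH:9]=[CH:5]/[CH2:7][B:2]2OCCO2)cc1>>N#Cc1ccc([C@@H:9]([CH:5]=[CH2:7])[B:2]2OCCO2)cc1`, how high its barrier lies, and what to allow for on a next step of its class.

C9 bears a benzene ring, one hydrogen and a double bond to C5, and the benzene ring carries a cyano group para to C9. C5 bears one hydrogen and a single bond to C7. C7 is a methylene carbon joined to the boron atom B2. Besides C7, B2 holds two oxygens, and these belong to a five-membered ring made up of B2, the two oxygens and two methylene carbons. The double bond between C5 and C9 is drawn E, with the benzene ring and C7 on opposite sides. No atom bears a formal charge.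

The step drawn here, read from left to right, is a 1,3-borotropic shift of an allylboron compound.

B2 stands on C7 in the reactant and on C9 in the product, at the two ends of the three-carbon chain C7, C5, C9. Four bonds change among these labelled atoms. The bond B2-C9 forms and the bond B2-C7 breaks. C7-C5 rises to a double bond, and C5-C9 drops to a single bond. Each carbon of the chain keeps its hydrogens as drawn: one on C9, one on C5, two on C7. The cyano group, the benzene ring and the oxygen-bearing ring are drawn alike on both sides.

New in the product `[CH2:7]=[CH:5][C@@H:9]([B:2]1OCCO1)c1ccc(C#N)cc1` is a vinyl group with C7 as its methylene end, and C9 now bears B2, C5, the benzene ring and one hydrogen, as a stereocentre drawn in one configuration.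

Electronic energies in the gas phase, barriers from the reactant at its lowest located minimum; both levels on geometries from B3LYP-D3(BJ)/def2-SVP. 38.8 kcal/mol at M06-2X/def2-TZVP, 40.4 kcal/mol at ωB97M-V/def2-TZVP: this step's barrier moves by +1.6 kcal/mol between the two. The 47 steps of its class computed alike show +1.5 kcal/mol in the median for that change, eight of ten between +1.2 kcal/mol and +1.7 kcal/mol: this step lies inside that span. For a next step of this class computed alike: add the class's median to the barrier at M06-2X/def2-TZVP and allow for 0.3 kcal/mol: so near the sum came to the barrier at ωB97M-V/def2-TZVP in eight of ten or more of these steps. This step's own sum, 40.3 kcal/mol, misses its barrier at ωB97M-V/def2-TZVP by 0.1 kcal/mol: within the allowance.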